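`C[C:5]1=[CH:4][C@H:6](C)[S:3](=O)(=O)[CH2:1]1>>C[C:5](/[CH:4]=[CH:6]\C)=[CH2:1].O=[S:3]=O`

C6-S3 and C1-S3 break, and these are the only two cuts the job needs: both tie the sulfur S3 into the ring, and S3 leaves with its two oxygens as sulfur dioxide. No atoms that start apart end up joined. The starting material is a cyclic sulfone, a five-membered ring of one sulfur and four carbons with one carbon-carbon double bond. On one side of S3 stands C1, a plain methylene. On the other stands C6, a stereocentre carrying a methyl group and one hydrogen. The ring double bond lies between C4, with its one hydrogen, and C5, with a methyl group. The organic product is an open-chain diene: C6-C4 rises to a double bond, C5-C1 rises to a double bond with C1 now a methylene end, and C4-C5 drops to a single bond.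

We have computed 35 reactions of this reaction's class ourselves and counted them into a card (the numbers of one class's reactions, counted together); as drawn, each of them is a cheletropic loss of sulfur dioxide from a 3-sulfolene to a diene; they all start from a 3-sulfolene with a methyl group on a saturated ring carbon and a group on a double-bond carbon; where a reaction has more than one path, the card counts the one that forms the new stereogenic double bond in the (Z) form. From one of the card's reactions to the next the group on the double-bond carbon farther from the methyl group changes; nothing else that is drawn differs among them. All energies here are electronic, at ωB97M-V/def2-TZVP//B3LYP-D3(BJ)/def2-SVP in the gas phase, and a barrier is measured from the minimum at the reactant end of the path. The card's median barrier is 37.7 kcal/mol, and eight of ten of its barriers lie between 36.5 kcal/mol and 39.0 kcal/mol. For a member left out, the estimate by the others' median lies 0.9 kcal/mol from its calculated barrier on the mean; it comes within two kcal/mol for 94% of the members. The card's estimate for this reaction, made without it, comes to 37.7 kcal/mol. 38.7 kcal/mol is the barrier from this reaction's own calculation. Of the card's barriers eight in ten fill a range, and this one lies inside it. By 1.0 kcal/mol the estimate is too low: a miss about as large as the card's mean error, 0.9 kcal/mol. Of the two breaking bonds the card counts, in each reaction, the shorter and the longer; at the saddle point, in eight of ten of the card's reactions the shorter breaking bond (C1-S3 here) measures between 2.16 Å and 2.30 Å; the card's estimate is 2.24 Å, the calculated length 2.23 Å; in eight of ten of the card's reactions the longer breaking bond (C6-S3 here) measures between 2.42 Å and 2.52 Å; the card's estimate is 2.46 Å, the calculated length 2.49 Å.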